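Two bonds have to break in `CC[C@:6]1(CC#N)[CH2:3][C:7](=O)[O:5]1>>CC[C:6](CC#N)=[O:5].O=[C:7]=[CH2:3]`: C3-C6 and O5-C7. The step drawn here, read from left to right, is a [2+2] cycloreversion of a beta-lactone to a ketene and a carbonyl compound. On the left stands a single molecule, `CC[C@:6]1(CC#N)[CH2:3][C:7](=O)[O:5]1`, whose four-membered ring holds three carbons and one oxygen. The ring carbon C7 is a carbonyl carbon: besides its bonds to C3 and O5, it carries a double-bonded oxygen outside the ring. The ring carbon C6 is the stereocentre of the drawing, and it bears an ethyl group and a cyanomethyl group besides its ring bonds to C3 and O5. C3 is a methylene group between C6 and C7. On the right stand two separate molecules. One is `CC[C:6](=[O:5])CC#N`, a ketone with C6 as its carbonyl carbon and O5 as its carbonyl oxygen; this molecule has no stereocentre. The other is `[CH2:3]=[C:7]=O`, the ketene, in which C7 is the central carbon, with C3 as the methylene end on one side and the carbonyl oxygen of the ring on the other. No bond joins two atoms that were unbonded on the left. The new bonds of the product side are second bonds between atoms already neighbours: C6-O5 rises to a double bond, and C3-C7 rises to a double bond. Energies, geometries and harmonic frequencies alike come from B3LYP-D3(BJ)/def2-SVP, gas phase; in this class one molecule becomes two; each reaction energy is the difference between the separate, relaxed molecules of the two sides: what the product side has, less what the reactant side has. This step's reaction energy: 28.8 kcal/mol in electronic energy, 23.2 kcal/mol with zero-point energy; the correction is -5.6 kcal/mol. Splitting one molecule into two turns some vibrations into free motion; each vibration holds zero-point energy even at absolute zero, and the product side carries less of that energy. Across all classes, over 8,144 computed steps in which one molecule becomes two (none larger than 24 non-hydrogen atoms), -3.8 kcal/mol is the median correction, and from -5.0 kcal/mol to -2.4 kcal/mol lie four in five; so a step of no known class is estimated by its electronic reaction energy less 3.8 kcal/mol, with 1.4 kcal/mol as the margin. -5.1 kcal/mol is the median correction of 167 counted steps of this one class; four in five of them lie from -5.8 kcal/mol to -4.6 kcal/mol; the step told here stands inside that range. To estimate the reaction energy with zero-point energy of a further step of this class, take 5.1 kcal/mol off its electronic reaction energy and allow 0.7 kcal/mol (how far that range reaches from its median); the two margins come from how far the corrections scatter; the error of the level itself is in neither. The coarser rule, worked on this step, gives 25.0 kcal/mol where the calculation has 23.2 kcal/mol: 1.8 kcal/mol apart, outside the coarser rule's margin of 1.4 kcal/mol. The class's rule on this step: 28.8 kcal/mol less 5.1 kcal/mol gives 23.7 kcal/mol, 0.5 kcal/mol from the computed 23.2 kcal/mol, inside the class's margin of 0.7 kcal/mol; on this step the class's rule is the closer of the two.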